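Start with the groups at the reacting atoms, as the drawing gives them: `C/[N:1]=[C:7](\C(F)(F)F)[O:3][c:5]1ccccc1>>C[N:1]([C:7](C(F)(F)F)=[O:3])[c:5]1ccccc1`. The step drawn here, read from left to right, is a Chapman rearrangement.

What stands on each reacting atom in the reactant? N1 carries a methyl group and is double-bonded to C7. C7 carries a trifluoromethyl group and O3, and O3 links C7 to C5, a carbon of the phenyl ring. You are looking at an imidate, with the four atoms N1, C7, O3 and C5 in one open chain, and with C7 and O3 between N1 and C5.

And what do you find on the right? An amide: N1 has three carbon neighbours, namely its methyl group, C7 and C5, and O3 is the carbonyl oxygen on C7.

Which bonds change? C5-O3 breaks and C5-N1 forms, so C5 passes from O3 to N1. Along the chain, O3-C7 rises to a double bond and C7-N1 drops to a single bond.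

Each barrier stands above the reactant at its lowest located minimum; the level is B3LYP-D3(BJ)/def2-SVP throughout, and the kind of energy is electronic; the geometries are those optimised in the gas phase, and a solvent model enters by single-point energies on them. From the gas phase to a conductor-like polarizable continuum model of toluene this step's barrier goes from 43.7 kcal/mol to 42.7 kcal/mol, a shift of -1.0 kcal/mol with the change of medium. Taking the 151 counted steps of the class together, eight of ten shifts lie from -1.9 kcal/mol to -0.6 kcal/mol, around a median of -1.1 kcal/mol; this step, itself counted, lies within that span. As for a further step of this class, the barrier in the gas phase less 1.1 kcal/mol serves as the estimate of the one in the conductor-like model of toluene; the margin that goes with the estimate is 0.8 kcal/mol, the span's greatest distance from the median; the margin is on the shift alone, not on how true the continuum model is; the margin of this class is larger than half of its median shift (0.8 kcal/mol against 1.1 kcal/mol): in eight of ten counted steps the barrier shifts the same way, by -1.9 kcal/mol at one end and -0.6 kcal/mol at the other. Worked through for this step, 43.7 kcal/mol less 1.1 kcal/mol equals 42.6 kcal/mol, and the calculation in the conductor-like model of toluene has 42.7 kcal/mol, a distance of 0.1 kcal/mol, inside the margin; without the 1.1 kcal/mol of the rule the gap is 1.0 kcal/mol.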